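`C[O:5][CH:8](N)C[N:1]=[CH2:4]`

The bonds to be made and broken, C8-N1, C4-O5 and C8-O5, are those of the labelled reaction `C[O:5][CH:8](N)C[N:1]=[CH2:4]>>C[O:5][CH2:4][N:1]1C[CH:8]1N`. Sorted by what happens to the bonds, this step stands with steps that start from one molecule, from a public data set, recomputed at one level, in which likewise a carbon-nitrogen bond forms, a carbon-oxygen bond forms, a carbon-oxygen bond breaks and a carbon-nitrogen double bond becomes a single bond. In the steps of one class the same bonds change and the same ones share an atom; the members have at most 9 non-hydrogen atoms. The reactant is an open chain with no ring and no formal charge. C8 bears the methoxy oxygen O5, an amino group and one hydrogen, and its fourth bond goes to a methylene carbon. That methylene carbon is joined to N1, the nitrogen of an imine, and N1 carries a double bond to the terminal methylene carbon C4. Along the chain N1 stands two bonds from C8, and C4 stands three bonds from it. At C8, C8-O5 breaks and C8-N1 forms. At C4, C4-O5 forms and C4-N1 drops to a single bond. The product carries a new three-membered ring of N1, C8 and the methylene carbon between them; in it C8 bears the amino group and one hydrogen, and N1 bears a methoxymethyl group through C4. At the saddle point the reacting atoms C8, N1, C4 and O5 form a ring of four atoms. In this class one molecule passes through the saddle point; level, geometries and harmonic frequencies: B3LYP-D3(BJ)/def2-SVP, gas phase; both barriers count from the minimum at the reactant end of the path. To the electronic barrier is added the change in zero-point energy, the energy that a molecule's vibrations keep even at absolute zero. -1.5 kcal/mol: that is the correction of this step, whose barrier is 50.9 kcal/mol in electronic energy and 49.4 kcal/mol with zero-point energy. 64 steps of the class are counted: their median correction is -2.2 kcal/mol, and four of five run from -3.2 kcal/mol to -1.3 kcal/mol; this step's correction lies inside that range. With only the electronic barrier of a further step in hand: take off 2.2 kcal/mol, keep 1.0 kcal/mol as margin; at least four of five counted steps lay inside. On this step the rule predicts 48.7 kcal/mol, the calculation finds 49.4 kcal/mol, 0.7 kcal/mol away, inside the margin.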